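As drawn in `c1cc(C2CC2)[n:3][c:9]([N:1]=[N+:2]=[N-:6])c1>>c1cc(C2CC2)[n:3]2[n:6][n:2][n:1][c:9]2c1`, two groups flank the reacting ring nitrogen N3 of a pyridine ring: an azide chain on the neighbouring carbon C9, and a cyclopropyl group on the other ring carbon bonded to N3.

The step drawn here, read from left to right, is an azide-tetrazole ring closure.

The reactant is a single molecule, and every atom of the step lies within it. The azide chain is attached to C9 through N1. N1 is doubly bonded to N2, and N2 is doubly bonded to the terminal atom N6. N2 is drawn with a formal positive charge and N6 with a formal negative charge. N3 bears no substituent and no formal charge; its two ring neighbours are C9 and the carbon that carries the cyclopropyl group. The cyclopropyl group is a three-membered carbon ring, attached through one of its carbons. The three remaining ring carbons each bear one hydrogen.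

In the product, N3-N6 is the new bond. It closes a five-membered ring of four nitrogen atoms and one carbon, in the sequence N3, N6, N2, N1, C9, and this ring shares N3 and C9 with the six-membered ring. N3 now bears three ring bonds, and the drawn product carries no formal charges. C9-N1, drawn as a single bond outside any ring in the reactant, and N2-N6, drawn as a double bond in the open chain, are both bonds of the new ring.

Gas phase, electronic energies, barriers from the reactant at its lowest located minimum; the geometries come from B3LYP-D3(BJ)/def2-SVP.

Between B3LYP-D3(BJ)/def2-SVP and B3LYP-D3(BJ)/def2-TZVP this step's barrier moves by -0.3 kcal/mol: from 20.3 kcal/mol to 20.0 kcal/mol.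

For that change the class's median is -0.1 kcal/mol over 355 steps computed alike; eight of ten lie between -0.5 kcal/mol and +0.7 kcal/mol; this step lies inside that span.

The class's median move, -0.1 kcal/mol, is small: what counts on a next step of this class computed alike is the allowance: the barrier at B3LYP-D3(BJ)/def2-SVP with the median added came within 0.8 kcal/mol of the barrier at B3LYP-D3(BJ)/def2-TZVP in eight of ten or more of these steps.

On this step itself 20.3 kcal/mol with the median added gives 20.2 kcal/mol, 0.2 kcal/mol from the 20.0 kcal/mol at B3LYP-D3(BJ)/def2-TZVP: within that allowance.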